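The reactant end of the path holds two molecules, a nitrile sulfide and an alkyne, and the reaction as drawn is `COC(=O)c1cccc([C:8]#[N+:1][S-:9])c1.N#C[C:2]#[C:4]C#N>>COC(=O)c1cccc(-[c:8]2[n:1][s:9][c:4](C#N)[c:2]2C#N)c1`. As drawn, from left to right, this step is a 1,3-dipolar cycloaddition of a nitrile sulfide to an alkyne. In the nitrile sulfide, C8 carries the aryl ring with its ester group, which stands meta to C8 on that ring. C8 is triple-bonded to N1, which bears the formal positive charge, and S9, the outer atom of the chain, bears the formal negative charge. In the alkyne, C2 and C4 are joined by a triple bond, and each of them carries a cyano group. Two bonds form, C8-C2 and S9-C4. In the drawn product C8 is bonded to N1 and C2, S9 to N1 and C4, and C2 to C4, so a ring closes. That ring is five-membered, with the aryl group on one carbon and a cyano group on each of the other two. C8-N1 and C2-C4 are drawn as triple bonds on the reactant side, and on the product side both lie in the ring. Neither the ester group nor the cyano groups appear among the bonds that form.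

The drawings alone leave the course of the step open, and a discussion of this case has to rest on what the calculation shows. For what follows, the level is B3LYP-D3(BJ)/def2-SVP in the gas phase and the energies are given in electronic energy, unless something else is named; a barrier is counted from the complex of the two partners. Throughout, charges are IAO charges and bond orders are Wiberg bond orders in the IAO basis.

Where does the transition state lie? The transition state comes at 32% of the stretch of the path in which the bonds change. Judged by how far the bond changes have come, the transition state is early. How high does the path stand there? The calculation gives a 9.3 kcal/mol barrier in electronic energy above the complex of the two partners at B3LYP-D3(BJ)/def2-SVP in the gas phase. Beside it stands an 8.9 kcal/mol barrier in electronic energy above the complex of the two partners at ωB97M-V/def2-TZVP//B3LYP-D3(BJ)/def2-SVP in the gas phase.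

Along the path the bonds change in one stage. Do S9-C4 and C8-C2 change in concert or one after the other? Along the path S9-C4 and C8-C2 change together. In the computed path, S9-C4 reaches half of its change at 55% of the stretch of the path in which the bonds change, and C8-C2 reaches half of its change at 60% of that stretch.

Turning to the atoms C2 and C4 and their partners C8 and S9, 50% into the stretch of the path in which the bonds change, the electronic energy at B3LYP-D3(BJ)/def2-SVP in the gas phase stands at 4.6 kcal/mol above the complex of the two partners; C8-C2 is 2.17 Å long (bond order 0.43), S9-C4 is 2.33 Å long (0.53). Back at the same four atoms, 98% into that stretch the energy stands at -51.2 kcal/mol; C8-C2 is 1.52 Å long (bond order 1.13), S9-C4 is 1.85 Å long (1.08).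

The point at 98% of that stretch is not the path's end: its energy stands 18.1 kcal/mol above the minimum at the product end of the path. For the step as a whole, the calculation finds a reaction energy in electronic energy between the minima at the two ends of the path at B3LYP-D3(BJ)/def2-SVP in the gas phase that comes to -69.3 kcal/mol. With the geometries unchanged, a better level, ωB97M-V/def2-TZVP, gives this step a reaction energy of -83.0 kcal/mol.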